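Let us put the step on the board: `COC(=O)[c:2]1[n:5][n:7][cH:11][n:9][n:8]1.C1CC1[C:3]#[CH:1]>>COC(=O)[C@:2]12[N:5]=[N:7][C@H:11]([N:9]=[N:8]1)[C:3](C1CC1)=[CH:1]2`. On the left, C2 of the six-membered ring carries the methyl ester group, and C11, across the ring, carries a hydrogen. Each of these two carbons has two ring nitrogens as neighbours: N5 and N8 beside C2, N7 and N9 beside C11. In the other molecule, C3 carries the cyclopropyl group and C1 carries a hydrogen, and these two carbons are the ends of a triple bond.

As drawn, from left to right, this step is a Diels-Alder reaction of an azine with an alkyne.

Two bonds form, C2-C1 and C11-C3, so the ester-bearing carbon is joined to the hydrogen-bearing end of the triple bond, and the cyclopropyl-bearing end is joined to C11. C2-N5, C2-N8, N7-C11 and N9-C11 drop to single bonds, C1-C3 drops from a triple to a double bond, and N5-N7 and N8-N9 rise to double bonds. In the product, C2 and C11 are bridgeheads, linked by three bridges: N5 and N7, N8 and N9, C1 and C3.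

We locate the saddle point and the minima on both sides at B3LYP-D3(BJ)/def2-SVP in the gas phase. Every other level on our list is a single point on those geometries. How high is the barrier at the geometry's own level? How far does it differ at each of the others? What follows is electronic energy at B3LYP-D3(BJ)/def2-SVP in the gas phase, with each barrier counted from the separated molecules, wherever nothing else is named.

We take the shifts before the barriers themselves, one functional after another and one basis set after another. On our first line we note that, with B3LYP-D3(BJ)/def2-SVP as the reference, B3LYP-D3(BJ)/6-31G(d)//B3LYP-D3(BJ)/def2-SVP gives a barrier, counted from the separated molecules, that is 1.6 kcal/mol lower, in electronic energy in the gas phase. The second line says that, with B3LYP-D3(BJ)/def2-SVP as the reference, M06-2X/6-311+G(d,p)//B3LYP-D3(BJ)/def2-SVP gives a barrier, counted from the separated molecules, that is 2.8 kcal/mol higher, in electronic energy in the gas phase. For the third line we write that, with B3LYP-D3(BJ)/def2-SVP as the reference, M06-2X/def2-TZVP//B3LYP-D3(BJ)/def2-SVP gives a barrier, counted from the separated molecules, that is 4.8 kcal/mol higher, in electronic energy in the gas phase. We turn to the next name on the list, and the fourth line says that, with B3LYP-D3(BJ)/def2-SVP as the reference, PBE0-D3(BJ)/def2-SVP//B3LYP-D3(BJ)/def2-SVP gives a barrier, counted from the separated molecules, that is 3.1 kcal/mol lower, in electronic energy in the gas phase. The fifth line completes the list: with B3LYP-D3(BJ)/def2-SVP as the reference, PBE0-D3(BJ)/def2-TZVP//B3LYP-D3(BJ)/def2-SVP moves the barrier, counted from the separated molecules, by no more than 0.8 kcal/mol, in electronic energy in the gas phase: the two values count as about the same.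

Now the barriers themselves, in the same order of levels, with the geometry's own level at the head. Level after level on the same structures (the saddle point and the minima on both sides, from B3LYP-D3(BJ)/def2-SVP), the barrier in electronic energy above the separated molecules in the gas phase reads 9.2 kcal/mol at B3LYP-D3(BJ)/def2-SVP, 7.6 kcal/mol at B3LYP-D3(BJ)/6-31G(d), 12.0 kcal/mol at M06-2X/6-311+G(d,p), 14.0 kcal/mol at M06-2X/def2-TZVP, 6.1 kcal/mol at PBE0-D3(BJ)/def2-SVP and 8.4 kcal/mol at PBE0-D3(BJ)/def2-TZVP.

What about the energy between the two ends of the step? We open this list with a reaction energy of -44.9 kcal/mol in electronic energy between the separate, relaxed molecules of the two sides at B3LYP-D3(BJ)/def2-SVP in the gas phase, and beside it we write a reaction energy of -47.4 kcal/mol in electronic energy between the separate, relaxed molecules of the two sides at B3LYP-D3(BJ)/6-31G(d)//B3LYP-D3(BJ)/def2-SVP in the gas phase. The next two entries are a reaction energy of -44.1 kcal/mol in electronic energy between the separate, relaxed molecules of the two sides at M06-2X/6-311+G(d,p)//B3LYP-D3(BJ)/def2-SVP in the gas phase and a reaction energy of -41.8 kcal/mol in electronic energy between the separate, relaxed molecules of the two sides at M06-2X/def2-TZVP//B3LYP-D3(BJ)/def2-SVP in the gas phase. The list closes with a reaction energy of -54.0 kcal/mol in electronic energy between the separate, relaxed molecules of the two sides at PBE0-D3(BJ)/def2-SVP//B3LYP-D3(BJ)/def2-SVP in the gas phase and a reaction energy of -50.5 kcal/mol in electronic energy between the separate, relaxed molecules of the two sides at PBE0-D3(BJ)/def2-TZVP//B3LYP-D3(BJ)/def2-SVP in the gas phase.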